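Structures first. I take the ethoxycarbonyl member as drawn, `CCOC(=O)/[CH:9]=[CH:7]/[O:8][CH2:1][C:2]#[CH:5]>>CCOC(=O)[C@H:9]([CH:5]=[C:2]=[CH2:1])[CH:7]=[O:8]`, and the 2-pyridyl member, `c1ccc(/[CH:9]=[CH:7]/[O:8][CH2:1][C:2]#[CH:5])nc1>>c1ccc([C@@H:9]([CH:5]=[C:2]=[CH2:1])[CH:7]=[O:8])nc1`. Both members share the propargyl end: O8 carries C1, C1 carries C2, and C2 is tied to C5 by a triple bond. Both share the vinyl end too: C7 sits on O8, and C9 sits on C7. One thing differs. C9 bears an ethoxycarbonyl group in one member and a 2-pyridyl ring in the other. I fix that position now: the change stands directly on C9, a reacting atom.

What must happen? C9-C5 forms and O8-C1 breaks. C7-O8 and C1-C2 rise to double bonds, C2-C5 drops from a triple to a double bond and C9-C7 drops to a single bond. The atoms C9, C7, O8, C1, C2 and C5 make a ring of six atoms in the transition state. The product carries an aldehyde and an allene.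

What should the group on C9 do? The forecaster reasoned that C9 would take on partial negative charge as it reaches for C5. It expected the ester to accept that charge by conjugation. It thought the 2-pyridyl ring would do this more weakly and would have to twist to stay conjugated. The forecaster argued that the ester would also stabilise the reactant through push-pull conjugation, and that the ring would do so slightly less. It judged that the charge at C9 in the transition state would outweigh the polarization of the reactant. It concluded that the ethoxycarbonyl member would have the lower barrier, and it guessed a size for the gap.

What follows is electronic energy at ωB97M-V/def2-TZVP on geometries from B3LYP-D3(BJ)/def2-SVP in the gas phase wherever nothing else is named, with each barrier counted from the reactant at its lowest located minimum. On the ranking of the two members, the blind forecast that the ethoxycarbonyl member would have the lower barrier does not hold: the barrier in electronic energy above the reactant at its lowest located minimum at ωB97M-V/def2-TZVP//B3LYP-D3(BJ)/def2-SVP in the gas phase for the 2-pyridyl member, 32.8 kcal/mol, is lower than that for the ethoxycarbonyl member, 34.7 kcal/mol. Going from the ethoxycarbonyl group to the 2-pyridyl ring on C9, the barrier in electronic energy above the reactant at its lowest located minimum at ωB97M-V/def2-TZVP//B3LYP-D3(BJ)/def2-SVP in the gas phase of the 2-pyridyl member lies 1.9 kcal/mol below that of the ethoxycarbonyl member. As for the size of that gap, the blind forecast of 2.0 kcal/mol for the gap by which the ethoxycarbonyl member would lie below the other, both barriers taken in electronic energy above the reactant at its lowest located minimum at ωB97M-V/def2-TZVP//B3LYP-D3(BJ)/def2-SVP in the gas phase, came out 3.9 kcal/mol too large.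

Now the saddle points. C9 carries the new group. I look at C9-C5, then at O8-C1, then at how evenly the two change. Bond orders are Wiberg bond orders in the IAO basis, at B3LYP-D3(BJ)/def2-SVP. The two members are about the same in the C9-C5 distance, the O8-C1 distance, the mean share of their change in bond order that the two forming and breaking bonds have made and the synchronicity, all at the transition state. Along the path, the transition state is early in both members.

Where does the step end? In the calculation, the reaction energy in electronic energy between the separate, relaxed molecules of the two sides at ωB97M-V/def2-TZVP//B3LYP-D3(BJ)/def2-SVP in the gas phase for the ethoxycarbonyl member, -15.7 kcal/mol, is higher than that for the 2-pyridyl member, -18.7 kcal/mol.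

One more look at the barriers, this time at the level of the geometries. The barrier in electronic energy above the reactant at its lowest located minimum at B3LYP-D3(BJ)/def2-SVP in the gas phase for the 2-pyridyl member, 28.5 kcal/mol, is lower than that for the ethoxycarbonyl member, 30.2 kcal/mol.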